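The reaction as drawn is `CC(C)(C)[C@@H:6]1[CH:1]=[CH:5][CH2:11][CH:9]=[CH:8]1>>CC(C)(C)[c:6]1[cH:1][cH:5][cH:11][cH:9][cH:8]1.[H][H]`, and on its left side a tert-butyl group sits on C6, the ring carbon that also carries H6. As drawn, from left to right, this step is a loss of dihydrogen from a cyclohexa-1,4-diene to an arene.

The reactant `CC(C)(C)[CH:6]1[CH:1]=[CH:5][CH2:11][CH:9]=[CH:8]1` has a six-membered carbon ring with two saturated ring atoms, C6 and C11. C6 is bonded to the ring neighbours C1 and C8, and C11 to the ring neighbours C5 and C9. The two remaining ring bonds, C1-C5 and C9-C8, are the double bonds of the diene, and each of them joins a neighbour of C6 to a neighbour of C11. C6 and C11 are therefore separated by two ring atoms on either path around the ring. The tert-butyl group is the one substituent on the ring. Its quaternary carbon is attached to C6, and none of its bonds stands among those that change. C11 is a methylene carbon: it bears H11 and a second hydrogen, which carries no label and stays on C11. C1, C5, C8 and C9 each bear one hydrogen, and these four hydrogens also stay in place.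

Two bonds break, H6-C6 and C11-H11, so the two hydrogens that react come from different ring atoms. One bond forms, H6-H11, and it makes up the second product, `[H][H]`. The ring keeps its six atoms, and none of its bonds breaks. C6-C1, C6-C8, C5-C11 and C11-C9, single as drawn in the reactant, gain double-bond character. C1-C5 and C9-C8, double as drawn in the reactant, lose double-bond character. What is new in `CC(C)(C)[c:6]1[cH:1][cH:5][cH:11][cH:9][cH:8]1` is the benzene ring, where C6 bears the tert-butyl group alone and C11 bears one hydrogen.

In this class one molecule passes through the saddle point; level, geometries and harmonic frequencies: B3LYP-D3(BJ)/def2-SVP; an ideal gas, 298.15 K, 1 atm; barriers count from the reactant at its lowest located minimum. Added here are the changes in zero-point energy and thermal enthalpy and the entropy term, which is minus the temperature times the change in entropy. 45.2 kcal/mol in electronic energy, 40.9 kcal/mol in free energy: a correction of -4.3 kcal/mol. 74 reactions counted for the class: a median correction of -4.0 kcal/mol, four in five between -4.3 kcal/mol and -3.5 kcal/mol; here it lies at the lower end of that range. For a further reaction of the class: its electronic barrier less 4.0 kcal/mol, margin 0.5 kcal/mol: enough in at least four of five counted reactions. Here: 41.2 kcal/mol with the median correction, 40.9 kcal/mol by the calculation: 0.3 kcal/mol apart, inside the margin.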